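`C[C:1]1(C)[C:5](=O)[CH:8]=[C:7]1c1ccncc1`

A: Look at the four-membered ring as drawn. C1 carries two methyl groups and is bonded to C5, the carbonyl carbon. C8 bears one hydrogen and stands next to C5. C7 carries a pyridine ring, joined through the carbon opposite the ring nitrogen, and the ring double bond runs between C7 and C8.

B: Which step do you propose for this ring?

A: This one: `C[C:1]1(C)[C:5](=O)[CH:8]=[C:7]1c1ccncc1>>C[C:1](C)=[C:7](c1ccncc1)[CH:8]=[C:5]=O`.

B: Which bonds change between the two sides?

A: C5-C1 breaks, and the four-membered ring opens. C5-C8 rises to a double bond, C7-C1 rises to a double bond, and C8-C7 drops to a single bond. In the product C5 has double bonds to C8 and to the oxygen, and the pyridine ring is still on C7.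

B: Give it its name.

A: The step drawn here, read from left to right, is an electrocyclic ring opening of a cyclobutenone to a vinylketene.

B: Where do the structures come from?

A: The saddle point and the minima on both sides were optimised at B3LYP-D3(BJ)/def2-SVP in gas phase. The other levels are single points on those geometries.

B: Then two questions are open. How high is the barrier, and how far apart are the two sides? After that, what does each of the other levels give?

A: Energies are given in electronic energy at B3LYP-D3(BJ)/def2-SVP in the gas phase, unless something else is named, and a barrier is counted from the reactant at its lowest located minimum. The calculation gives a barrier of 27.7 kcal/mol in electronic energy above the reactant at its lowest located minimum at B3LYP-D3(BJ)/def2-SVP in the gas phase.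

B: And the two sides?

A: Between them stands a 1.1 kcal/mol reaction energy in electronic energy between the separate, relaxed molecules of the two sides at B3LYP-D3(BJ)/def2-SVP in the gas phase.

B: Take the other levels one after another. What is the barrier at the first of them?

A: On those geometries, the calculation yields a barrier of 27.6 kcal/mol in electronic energy above the reactant at its lowest located minimum at B3LYP-D3(BJ)/6-31G(d)//B3LYP-D3(BJ)/def2-SVP in the gas phase.

B: And the reaction?

A: For the two sides it comes to a 1.7 kcal/mol reaction energy in electronic energy between the separate, relaxed molecules of the two sides at B3LYP-D3(BJ)/6-31G(d)//B3LYP-D3(BJ)/def2-SVP in the gas phase.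

B: What is the shift against the level of the optimisation?

A: In electronic energy in the gas phase, the change from B3LYP-D3(BJ)/def2-SVP to B3LYP-D3(BJ)/6-31G(d)//B3LYP-D3(BJ)/def2-SVP moves the barrier, counted from the reactant at its lowest located minimum, by 0.1 kcal/mol, which counts as about the same.

B: Now the remaining level. What is the barrier?

A: On the same geometries, next comes a barrier of 26.5 kcal/mol in electronic energy above the reactant at its lowest located minimum at B3LYP-D3(BJ)/def2-TZVP//B3LYP-D3(BJ)/def2-SVP in the gas phase.

B: What about the two sides?

A: They stand at a -1.2 kcal/mol reaction energy in electronic energy between the separate, relaxed molecules of the two sides at B3LYP-D3(BJ)/def2-TZVP//B3LYP-D3(BJ)/def2-SVP in the gas phase.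

B: And the shift for this one?

A: In electronic energy in the gas phase, the change from B3LYP-D3(BJ)/def2-SVP to B3LYP-D3(BJ)/def2-TZVP//B3LYP-D3(BJ)/def2-SVP lowers the barrier, counted from the reactant at its lowest located minimum, by 1.2 kcal/mol. Outside that comparison, ωB97M-V/def2-TZVP, which benchmarks usually find more accurate, gives this step a barrier of 31.0 kcal/mol and a reaction energy of +2.1 kcal/mol on the same geometries. Whether the step is uphill or downhill therefore depends on the level.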